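Before any energy is asked for, what do the drawings actually show? The molecule `CCC/[C:9](C)=[S+:1]/[O-:6]` has C9 bonded to a methyl group and a propyl group and doubly bonded to S1. S1 carries a formal positive charge, and O6, bonded to S1, carries a formal negative one. The bond between S1 and O6 is drawn single in this molecule and in both products. The other molecule, `[CH:4]#[C:8]C`, has a triple bond between C4 and C8, with a methyl group on C8 and a hydrogen on C4. One alkyne end carries a group and the other does not, and what has to be known first is which end goes where.

Two ways are open. In the path named substituted carbon at oxygen, `CCC/[C:9](C)=[S+:1]/[O-:6].C[C:8]#[CH:4]>>CCC[C@:9]1(C)[S:1][O:6][C:8](C)=[CH:4]1`, C9-C4 and O6-C8 form. In the path named substituted carbon at carbon, `CCC/[C:9](C)=[S+:1]/[O-:6].C[C:8]#[CH:4]>>CCC[C@@:9]1(C)[S:1][O:6][CH:4]=[C:8]1C`, C9-C8 and O6-C4 form. Either way two new bonds close a five-membered ring of C9, S1, O6 and the two alkyne carbons, C9-S1 drops to a single bond, and C4-C8 drops to a double bond. What differs is the neighbour each alkyne carbon receives. In `CCC[C@@:9]1(C)[CH:4]=[C:8](C)[O:6][S:1]1` the methyl-bearing C8 is bonded to O6 and C4 to C9, while in `CCC[C@@:9]1(C)[S:1][O:6][CH:4]=[C:8]1C` C8 is bonded to C9 and C4 to O6. A drawing holds no energy, and it cannot separate these two on its own.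

What might one expect from the structures alone? The forecaster reasoned that a methyl group arriving on C8 would run into the two alkyl groups on C9. It argued that O6 would take the substituted carbon free of that penalty, since O6 would bring no group of its own. The forecaster reasoned that C4 would be the more nucleophilic alkyne end and that C9 would be the electrophilic partner for it. The forecaster expected that the substituted carbon at oxygen path would have the lower barrier. It guessed a size for the gap and judged that the penalty at C9 would be its main part.

Barriers are counted from the separated molecules; unless something else is named they are given in electronic energy, in the gas phase, at ωB97M-V/def2-TZVP//B3LYP-D3(BJ)/def2-SVP. On the ordering of the two paths, the blind forecast that the substituted carbon at oxygen path would have the lower barrier holds: the barrier in electronic energy above the separated molecules at ωB97M-V/def2-TZVP//B3LYP-D3(BJ)/def2-SVP in the gas phase on the substituted carbon at carbon path, 27.8 kcal/mol, is higher than that on the substituted carbon at oxygen path, 24.1 kcal/mol. The blind forecast of 2.0 kcal/mol for the gap by which the substituted carbon at oxygen path would lie below the other, both barriers taken in electronic energy above the separated molecules at ωB97M-V/def2-TZVP//B3LYP-D3(BJ)/def2-SVP in the gas phase, came out 1.7 kcal/mol too small, which counts as a hit.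

How wide is the separation in plain figures? The barrier in electronic energy above the separated molecules at ωB97M-V/def2-TZVP//B3LYP-D3(BJ)/def2-SVP in the gas phase of the substituted carbon at oxygen path lies 3.7 kcal/mol below that of the substituted carbon at carbon path. The substituted carbon at oxygen path is favoured over the substituted carbon at carbon path, of the paths computed. Could this be an artefact of one method? One check lies in the energies from the calculation that supplied the geometries. The barrier in electronic energy above the separated molecules at B3LYP-D3(BJ)/def2-SVP in the gas phase on the substituted carbon at carbon path, 18.0 kcal/mol, is higher than that on the substituted carbon at oxygen path, 14.8 kcal/mol.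

What about the products themselves? The reaction energy in electronic energy between the separate, relaxed molecules of the two sides at ωB97M-V/def2-TZVP//B3LYP-D3(BJ)/def2-SVP in the gas phase on the substituted carbon at carbon path, -45.9 kcal/mol, is higher than that on the substituted carbon at oxygen path, -49.0 kcal/mol. A product lies beyond the barrier, however, and the barrier belongs to the transition state. What do the two transition states look like?

Charges are IAO charges and bond orders are Wiberg bond orders in the IAO basis, at B3LYP-D3(BJ)/def2-SVP. Two questions have to be kept apart here: how far each transition state has come overall, and how evenly the two forming bonds share that progress. On the position along the path, the transition state is early in both paths. The two paths are about the same in the mean share of their change in bond order that the two forming bonds have made and the charge on C9, all at the transition state. What remains to compare is the balance between the forming bonds. The synchronicity at the transition state of the substituted carbon at oxygen path, 0.77, is smaller than that at the transition state of the substituted carbon at carbon path, 0.97. C9-C8 and O6-C4 are about equally far along at the transition state of the substituted carbon at carbon path.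

Where does the charge sit on the alkyne carbons? The substituted carbon at oxygen path has a charge of -0.27 e on C4 at the transition state of the substituted carbon at oxygen path and a charge of 0.06 e on C8. The substituted carbon at carbon path has a charge of -0.08 e on C8 at the transition state of the substituted carbon at carbon path and a charge of -0.13 e on C4. That leaves O6, the atom that receives a new carbon neighbour in both paths. The charge on O6 at the transition state of the substituted carbon at carbon path, -0.69 e, is more positive than that at the transition state of the substituted carbon at oxygen path, -0.74 e.

Does the charge on O6 at the transition state go along with the barrier here?

In this pair the lower barrier in electronic energy above the separated molecules at ωB97M-V/def2-TZVP//B3LYP-D3(BJ)/def2-SVP in the gas phase goes with the more negative charge on O6 at the transition state.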